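Student: How high is the barrier of this step, and does the number depend on where I start counting?

Tutor: Let us start with the drawing: `[CH2:8]=[CH:9][CH:1]=[CH2:2].COC(=O)C[CH:3]=[O:4]>>COC(=O)C[C@H:3]1[CH2:8][CH:9]=[CH:1][CH2:2][O:4]1`. C3 is the aldehyde carbon, doubly bonded to O4, and it carries a methylene that leads on to the ester group. C8 and C2 are the two methylene ends of the diene. The bonds C8-C3 and C2-O4 form. C3-O4 drops to a single bond, C8-C9 and C1-C2 drop to single bonds, and C9-C1 rises to a double bond. The product is a six-membered ring holding one oxygen.

As drawn, from left to right, this step is a hetero-Diels-Alder reaction of a diene with a heterodienophile.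

Now think as someone would with only these structures in hand. The forecaster judged that the ester group stood one atom away from C3 and was not conjugated with the carbonyl. It reasoned that the group could pull on C3 only inductively. The forecaster thought aldehydes reluctant partners for a simple diene, and it expected the barrier to stand above that of an activated alkene. For the energy released, the forecaster reasoned that the strong new carbon-oxygen single bond would help. It thought the lost carbonyl pi bond would be strong too, and it expected the two effects to offset each other in part.

At the saddle point the reacting atoms form a ring of six atoms, in the endo arrangement. To put a number on the climb to it, here the level is ωB97M-V/def2-TZVP//B3LYP-D3(BJ)/def2-SVP in the gas phase, energies are told in electronic energy and a barrier is measured from the separated molecules, save where something else is named. The calculation arrives at a barrier that comes to 23.3 kcal/mol above the separated molecules, in electronic energy at ωB97M-V/def2-TZVP//B3LYP-D3(BJ)/def2-SVP in the gas phase. The blind forecast of 27.0 kcal/mol for the barrier in electronic energy above the separated molecules at ωB97M-V/def2-TZVP//B3LYP-D3(BJ)/def2-SVP in the gas phase lies 3.7 kcal/mol over the calculated value.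

Where else can the count begin? The partners also form a complex, and that minimum brings a barrier that comes to 25.3 kcal/mol above the complex of the two partners, in electronic energy at ωB97M-V/def2-TZVP//B3LYP-D3(BJ)/def2-SVP in the gas phase. The gap between the two zeros can also be read at the level used for the geometries. Counted from the complex of the two partners the barrier in electronic energy at B3LYP-D3(BJ)/def2-SVP in the gas phase is 4.1 kcal/mol higher than counted from the separated molecules. The depth of the complex is no sharp number here: in a double-zeta basis close partners borrow each other's basis functions, and that lowers both the complex and the transition state by a few kcal/mol against the separated molecules.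

Next, keep the structures fixed and change only the method of the energy. Side by side, with the saddle point and the minima on both sides kept as optimised at B3LYP-D3(BJ)/def2-SVP, the barrier in electronic energy above the separated molecules in the gas phase comes to 17.7 kcal/mol at B3LYP-D3(BJ)/def2-SVP, 16.7 kcal/mol at B3LYP-D3(BJ)/6-31G(d), 15.7 kcal/mol at PBE0-D3(BJ)/def2-SVP, 18.6 kcal/mol at PBE0-D3(BJ)/def2-TZVP and 23.3 kcal/mol at ωB97M-V/def2-TZVP. Take the alternatives one at a time. For the first, with B3LYP-D3(BJ)/def2-SVP as the reference, B3LYP-D3(BJ)/6-31G(d)//B3LYP-D3(BJ)/def2-SVP moves the barrier, counted from the separated molecules, by no more than 1.0 kcal/mol, in electronic energy in the gas phase: the two values count as about the same. For the second, with B3LYP-D3(BJ)/def2-SVP as the reference, PBE0-D3(BJ)/def2-SVP//B3LYP-D3(BJ)/def2-SVP gives a barrier, counted from the separated molecules, that is 2.0 kcal/mol lower, in electronic energy in the gas phase. For the third, with B3LYP-D3(BJ)/def2-SVP as the reference, PBE0-D3(BJ)/def2-TZVP//B3LYP-D3(BJ)/def2-SVP moves the barrier, counted from the separated molecules, by no more than 0.9 kcal/mol, in electronic energy in the gas phase: the two values count as about the same.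

That leaves the place where the step leads. The path ends with a -25.1 kcal/mol reaction energy between the minima at the two ends of the path, in electronic energy at ωB97M-V/def2-TZVP//B3LYP-D3(BJ)/def2-SVP in the gas phase. The geometry's own level has a -22.9 kcal/mol reaction energy between the minima at the two ends of the path, in electronic energy at B3LYP-D3(BJ)/def2-SVP in the gas phase. The two sides also show a -28.0 kcal/mol reaction energy between the separate, relaxed molecules of the two sides, in electronic energy at ωB97M-V/def2-TZVP//B3LYP-D3(BJ)/def2-SVP in the gas phase. The blind forecast of -20.0 kcal/mol for the reaction energy in electronic energy between the separate, relaxed molecules of the two sides at ωB97M-V/def2-TZVP//B3LYP-D3(BJ)/def2-SVP in the gas phase lies 8.0 kcal/mol over the calculated value.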